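Notes to self on this one. What the forecaster could see: the structures, which bonds change, the level, the medium. What it could not see: any number from the calculation. So I start where it started, with the drawing: `FC(F)(F)c1cccc([C@@H:9]([O:4][CH:8]=[CH2:7])[CH:5]=[CH2:1])c1>>FC(F)(F)c1cccc(/[CH:9]=[CH:5]\[CH2:1][CH2:7][CH:8]=[O:4])c1`.

The step drawn here, read from left to right, is a Claisen-type [3,3]-sigmatropic rearrangement of an allyl vinyl or allyl aryl ether, sulfide or amine.

Reading the left side: C9 carries the aryl ring with its trifluoromethyl group, and it also carries O4 and the alkene C5-C1. O4 is joined to C8, and C8 is double-bonded to C7. The chain C7, C8, O4, C9, C5, C1 therefore runs from one alkene end to the other. Reading the right side: C7-C1 forms and O4-C9 breaks. C8-O4 rises to a double bond, which gives the aldehyde, and C9-C5 rises to a double bond, which carries the aryl ring and stands cis as drawn. C7-C8 and C5-C1 each drop to a single bond. The path in question runs through a boat: at the saddle point the six atoms of the ring in which the bonds form and break lie roughly as in the boat form of cyclohexane, not as in its chair form.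

Now the forecaster's line of thought. The forecaster reasoned that the aryl group on C9 would stabilise the partial positive or radical-like character building there as the carbon-oxygen bond stretched. That would lower the barrier relative to an unsubstituted parent. The trifluoromethyl group was thought to blunt that help slightly. The forecaster judged its meta position to keep the effect modest. The boat itself was expected to cost energy relative to a chair because of eclipsing along the ring. The forecaster assumed that a boat would also leave the forming carbon-carbon bond longer and looser than a chair. The forecaster concluded that the barrier and both bond lengths could be pinned down from these points. The forecaster also concluded that the transition state would be central.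

On to the calculation, with the convention fixed once for my later self: what follows is electronic energy at ωB97M-V/def2-TZVP on geometries from B3LYP-D3(BJ)/def2-SVP in the gas phase, with each barrier counted from the reactant at its lowest located minimum, wherever nothing else is named.

The climb from the ether comes out as a 36.6 kcal/mol barrier at ωB97M-V/def2-TZVP//B3LYP-D3(BJ)/def2-SVP in the gas phase, in electronic energy, above the reactant at its lowest located minimum. The blind forecast of 32.0 kcal/mol for the barrier in electronic energy above the reactant at its lowest located minimum at ωB97M-V/def2-TZVP//B3LYP-D3(BJ)/def2-SVP in the gas phase turned out 4.6 kcal/mol too low. The other end of the step stands at a reaction energy of -18.0 kcal/mol at ωB97M-V/def2-TZVP//B3LYP-D3(BJ)/def2-SVP in the gas phase, in electronic energy, between the reactant and the product, each at its lowest located minimum.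

Next the geometry, beginning with the new carbon-carbon bond. It finishes with a C7-C1 distance of 1.54 Å at the product end of the path, and the saddle point carries a C7-C1 distance of 2.50 Å at the transition state. The forecast of 2.30 Å for C7-C1 turned out 0.20 Å too short.

Same question for the breaking side. That bond starts from an O4-C9 distance of 1.43 Å at the reactant end of the path, and the optimised saddle point has an O4-C9 distance of 2.01 Å at the transition state. The forecast of 2.02 Å for O4-C9 turned out 0.01 Å too long, which counts as a hit.

Bond orders and charges come next, and the definitions belong here: charges are IAO charges and bond orders are Wiberg bond orders in the IAO basis, at B3LYP-D3(BJ)/def2-SVP. The bond being made and the bond being broken carry a bond order of 0.25 for C7-C1 at the transition state and a bond order of 0.36 for O4-C9. Two further bonds of the ring carry a bond order of 1.40 for C8-O4 and a bond order of 1.35 for C9-C5. The remaining pair carries a bond order of 1.54 for C7-C8 and a bond order of 1.59 for C5-C1.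

Charges go atom by atom, each beside its own starting value. The ether oxygen has -0.34 e on O4 at the reactant end of the path and -0.44 e on O4 at the transition state. The vinyl terminus has -0.39 e on C7 at the reactant end of the path and -0.33 e on C7 at the transition state. The allyl terminus has -0.28 e on C1 at the reactant end of the path and -0.22 e on C1 at the transition state.

What about the sequence of events? Along the path the bonds change in one stage, and along the path O4-C9 changes before C7-C1. At the transition state, C7-C1 is less advanced than O4-C9.

Final question: how far along the path does the saddle point sit? C7-C1 stands at 25% of its change in bond order at the transition state, and O4-C9 stands at 61% of its change in bond order. On average the two forming and breaking bonds stand at 43% of their change in bond order, and the calculation pairs this with a synchronicity of 0.58 at the transition state. The blind forecast that the transition state would be central holds: the transition state is central.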